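`OC([CH:6]=[O:9])[CH2:8][CH2:4][OH:1]`

Which groups sit at the reacting atoms? The drawn chain of four carbons ends in an aldehyde group, with C6 doubly bonded to O9, and in a primary alcohol, with O1 on C4 and H1 on O1: `OC([CH:6]=[O:9])[CH2:8][CH2:4][OH:1]>>OC1[CH:6]([OH:9])[CH2:8]1.[O:1]=[CH2:4]`. Sorted by what happens to the bonds, this step stands with steps that start from one molecule, from two public data sets, recomputed at one level, in which likewise a carbon-carbon bond forms, a hydrogen-oxygen bond forms, a carbon-carbon bond breaks, a hydrogen-oxygen bond breaks, a carbon-oxygen single bond becomes a double bond and a carbon-oxygen double bond becomes a single bond. For the class it counts which bonds change and which of them share an atom, nothing else in the molecule; no member has more than 10 non-hydrogen atoms.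

What lies between the two ends of `[O:9]=[CH:6]C(O)[CH2:8][CH2:4][OH:1]`? C6 carries one hydrogen and is bonded to a carbon that bears a hydroxyl group. That same carbon is bonded to C8, a methylene group, and C8 is bonded to C4, another methylene group.

Which bonds change? C8 exchanges its carbon partner: C4-C8 breaks and the new bond C8-C6 forms. H1 exchanges its oxygen: O1-H1 breaks and the new bond O9-H1 forms. C6-O9 drops to a single bond, and C4-O1 rises to a double bond. At the saddle point the reacting atoms C4, O1, H1, O9, C6 and C8 form a ring of six atoms.

What comes out? Two molecules stand on the product side. `OC1[CH2:8][CH:6]1[OH:9]` holds a new ring of three carbons, and C6 in it bears a hydroxyl group made of O9 and the former H1. The other product, `[CH2:4]=[O:1]`, is formaldehyde, with C4 as its carbon and O1 as its oxygen.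

B3LYP-D3(BJ)/def2-SVP, gas phase, for energies, geometries and harmonic frequencies alike; in this class one molecule passes through the saddle point, and both barriers count from the minimum at the reactant end of the path. The zero-point energy is the vibrational energy left at absolute zero; the saddle point's share less the starting point's is added to the electronic barrier. The electronic barrier of this step, 62.5 kcal/mol, becomes 57.6 kcal/mol with zero-point energy: the correction amounts to -4.9 kcal/mol. 162 steps of the class are counted: their median correction is -3.3 kcal/mol, and four of five run from -4.6 kcal/mol to -2.2 kcal/mol; this step's correction lies under that range. An estimate for a further step of the class: its electronic barrier with 3.3 kcal/mol taken off, give or take 1.3 kcal/mol; at least four counted steps in five bear that out. 62.5 kcal/mol less 3.3 kcal/mol leaves 59.2 kcal/mol; computed: 57.6 kcal/mol; the gap, 1.6 kcal/mol, lies outside the margin.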